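Let us put the starting material on the board, `C[C:3](=O)[O:7][C:2](=O)[NH2:1]`, and begin where the forecaster began. The forecaster pictured an acyl transfer inside one molecule. N1 sits on C2, C2 is joined through O7 to the acetyl carbon C3, and on the product side we have `C[C:3](=O)[NH2:1]` and `O=[C:2]=[O:7]`. Reading the drawings, C3-N1 forms, C3-O7 breaks and C2-N1 breaks. The four atoms N1, C2, O7 and C3 are all that takes part, and the reacting atoms close up into a ring of four atoms at the saddle point.

What would such a ring cost? The forecaster reasoned that a four-centre transfer is electronically awkward. It thought that the lone pair on the nitrogen is tied up with the neighbouring carbonyl group, so that the nitrogen should be a poor nucleophile until its old bond has stretched. The forming and breaking bonds were expected to lie side by side, where an in-line arrangement would be the easier one. Against that, the forecaster argued that the release of carbon dioxide and of an amide should pull the barrier down somewhat. From these two considerations it guessed its barrier.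

Then the geometry. The forecaster expected the old bond from nitrogen to the carbamate carbon to be stretched beyond its usual amide length but still in place. The new bond from nitrogen to the acetyl carbon should be partly made and the longer of the two, the forecaster reasoned, since the carbon under attack would still be attached to its oxygen. With making and breaking expected to be about equally advanced, the forecaster concluded that the transition state would be central.

Now we turn to the calculation, and we take the geometry before the energy. We start with the bond that is being made. The optimised saddle point has C3-N1 at 1.79 Å at the transition state, against C3-N1 at 1.38 Å at the product end of the path. On this distance, the blind forecast of 1.90 Å for C3-N1 at the transition state came out 0.11 Å too long, which counts as a hit.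

Next to it in the ring is the bond that nitrogen gives up. We find C2-N1 at 1.35 Å at the reactant end of the path, and the same bond appears as C2-N1 at 1.54 Å at the transition state. The forecast of 1.75 Å for C2-N1 came out 0.21 Å too long.

The remaining bond of the three is the one from the acetyl carbon to the bridging oxygen. Here the structure starts with C3-O7 at 1.36 Å at the reactant end of the path and shows C3-O7 at 1.82 Å at the transition state.

Lengths alone do not tell us how much of each bond is there, so we go on to bond orders; a word on definitions: the charges are IAO charges and the bond orders are of Wiberg's kind, in the IAO basis, at B3LYP-D3(BJ)/def2-SVP. Going round the ring, we read a C3-N1 bond order of 0.53 at the transition state and a C3-O7 bond order of 0.41. On the carbamate side there is a C2-N1 bond order of 0.80 and a C2-O7 bond order of 1.32. Set against each other, the bond order of C2-N1 at the transition state, 0.80, is larger than that of C3-O7, 0.41. Expressed as progress, C3-O7 has made 61% of its change in bond order at the transition state, while C2-N1 has made 36% of its change in bond order. For the new bond, C3-N1 has made 45% of its change in bond order. In the sequence of the two breaking bonds, at the transition state, C3-O7 is further along than C2-N1.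

How evenly do the three move? The analysis returns a synchronicity of 0.85 at the transition state, and the three forming and breaking bonds have made 47% of their change in bond order on average at the transition state. As for where the saddle point lies along the path, the blind forecast that the transition state would be central holds: this is a central transition state.

The charges can be written beside the atoms in pairs. Nitrogen carries -0.50 e on N1 at the reactant end of the path and -0.42 e on N1 at the transition state. The bridging oxygen carries -0.35 e on O7 at the reactant end of the path and -0.45 e on O7 at the transition state.

That leaves the energies, and we fix the convention before writing any of them: barriers are counted from the minimum at the reactant end of the path; unless something else is named they are given in electronic energy, in the gas phase, at M06-2X/def2-TZVP//B3LYP-D3(BJ)/def2-SVP. Across the whole step the calculation gives a reaction energy in electronic energy between the minima at the two ends of the path at M06-2X/def2-TZVP//B3LYP-D3(BJ)/def2-SVP in the gas phase that comes to -7.7 kcal/mol. To reach the four-membered ring the molecule has to pass a 40.8 kcal/mol barrier in electronic energy above the minimum at the reactant end of the path at M06-2X/def2-TZVP//B3LYP-D3(BJ)/def2-SVP in the gas phase. Against that figure, the blind forecast of 38.0 kcal/mol for the barrier in electronic energy above the minimum at the reactant end of the path at M06-2X/def2-TZVP//B3LYP-D3(BJ)/def2-SVP in the gas phase came out 2.8 kcal/mol too low.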